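Let us start with what the forecaster could see: the structures on this board, the bonds that change, the level and the medium. The calculation's numbers stayed out of view, energies and lengths alike. The reaction as drawn is `CC[C:6]#[N+:7][CH2-:9].C/[CH:1]=[CH:4]\OC(F)(F)F>>CC[C:6]1=[N:7][CH2:9][C@H:1](C)[C@@H:4]1OC(F)(F)F`. As drawn, from left to right, this step is a 1,3-dipolar cycloaddition of a nitrile ylide to an alkene. Partner A is `[CH2-:9][N+:7]#[C:6]CC`, which bears C6, N7 and C9, and partner B is `C/[CH:1]=[CH:4]\OC(F)(F)F`, which bears C1 and C4.

We read the drawing first. In partner A, N7 carries the positive formal charge and stands between C6, which bears the ethyl group, and C9, the methylene end with the negative formal charge. In partner B, C1 bears the methyl group, C4 bears the trifluoromethoxy group through its oxygen, and the two substituents stand cis on the double bond. Two bonds form, C6-C4 and C9-C1, and C4-C1 drops to a single bond. The product is a five-membered ring with a carbon-nitrogen double bond.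

What can we make of that with nothing but these structures? The forecaster pictured C6 as carbene-like, and it reasoned that this carbon should reach for the alkene ahead of C9. The forecaster expected C9 to bond more reluctantly to the methyl-bearing C1. The forecaster concluded that C6-C4 would be the shorter of the two at the transition state and that C9-C1 would be the longer. The forecaster judged the alkene to be only weakly activated for this partner, since the fluorines should drain the lone pairs of the oxygen. The cis pair of substituents should twist the alkene slightly out of ideal alignment and should push the barrier above that of an unsubstituted alkene. The forecaster reasoned from these points to one guessed figure for the barrier above the complex. The forecaster argued that the large energy release on making two sigma bonds should keep the transition state on the reactant side. Both forming bonds would stay well beyond their final lengths, and the alkene would stay close to planar. The forecaster concluded that the transition state would be early.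

Now we turn to the calculation, and we begin at the saddle point, which has a single imaginary frequency of 319i cm-1. In that motion, of the stretching of the two forming bonds in the imaginary mode, C6-C4 makes up 35%, and of the stretching of the two forming bonds in the imaginary mode, C9-C1 makes up 65%.

Take the bond at C6: the optimised structure has C6-C4 at 2.35 Å at the transition state. The forecast of 2.25 Å for C6-C4 turned out 0.10 Å too short, which counts as a hit. At the C9 terminus we read C9-C1 at 2.56 Å. The forecast of 2.55 Å for C9-C1 turned out 0.01 Å too short, which counts as a hit. C9-C1 at the transition state, 2.56 Å, is longer than C6-C4, 2.35 Å. The finished ring carries C6-C4 at 1.52 Å at the product end of the path and C9-C1 at 1.55 Å.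

Next we switch to electronic bookkeeping: by bond order is meant the Wiberg bond order in the IAO basis, by charge the IAO charge, at B3LYP-D3(BJ)/def2-SVP. The bond order of C6-C4 at the transition state, 0.23, and that of C9-C1, 0.23, are about the same. How far does that carry them? C6-C4 has made 24% of its change in bond order at the transition state, and C9-C1 has made 23% of its change in bond order. The two forming bonds have made 24% of their change in bond order on average. The blind forecast that the transition state would be early holds: this is an early transition state. Comparing the pair, at the transition state, C6-C4 and C9-C1 are about equally far along, with a synchronicity of 0.98 at the transition state. The path runs in one stage, and along the path C9-C1 and C6-C4 change together. The partners' own bonds come next: we read C4-C1 with a bond order of 1.66 at the transition state and C9-N7 with a bond order of 1.43.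

Which way do the electrons go between the partners? We put the orbitals on the board, starting with the HOMO of partner A at -5.3 eV at B3LYP-D3(BJ)/def2-SVP and the LUMO of partner B at 0.2 eV at B3LYP-D3(BJ)/def2-SVP. Beside them we write the HOMO of partner B at -7.0 eV at B3LYP-D3(BJ)/def2-SVP and the LUMO of partner A at -0.1 eV at B3LYP-D3(BJ)/def2-SVP. Across the pair, the gap from the HOMO of partner A to the LUMO of partner B at B3LYP-D3(BJ)/def2-SVP, 5.5 eV, is smaller than the gap from the HOMO of partner B to the LUMO of partner A at B3LYP-D3(BJ)/def2-SVP, 6.9 eV. On the charge side, partner A has given up 0.15 e of charge at the transition state, and partner B has taken up 0.15 e of charge at the transition state.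

Energies are the last thing on the board, and we fix the convention now: energies are given in electronic energy at ωB97X-D/def2-TZVP//B3LYP-D3(BJ)/def2-SVP in the gas phase and a barrier is counted from the complex of the two partners, unless something else is named. The whole step comes out at a reaction energy of -71.3 kcal/mol between the minima at the two ends of the path, in electronic energy at ωB97X-D/def2-TZVP//B3LYP-D3(BJ)/def2-SVP in the gas phase. The price of the geometry comes next, and the calculation puts it at 11.0 kcal/mol of electronic energy to distort partner A into its transition-state shape at B3LYP-D3(BJ)/def2-SVP in the gas phase. Partner B takes 6.5 kcal/mol of electronic energy to distort partner B into its transition-state shape at B3LYP-D3(BJ)/def2-SVP in the gas phase. The electronic distortion energy of partner B at B3LYP-D3(BJ)/def2-SVP in the gas phase, 6.5 kcal/mol, is smaller than that of partner A, 11.0 kcal/mol. Against these stands an electronic interaction energy of -12.8 kcal/mol between the two distorted partners at the transition state at B3LYP-D3(BJ)/def2-SVP in the gas phase. The 11.0 kcal/mol of electronic energy to distort partner A, the 6.5 kcal/mol of electronic energy to distort partner B and the electronic interaction energy of -12.8 kcal/mol between them add up to the barrier of 4.7 kcal/mol in electronic energy above the separated molecules at B3LYP-D3(BJ)/def2-SVP in the gas phase. The climb that we set out to estimate is a 13.1 kcal/mol barrier above the complex of the two partners, in electronic energy at ωB97X-D/def2-TZVP//B3LYP-D3(BJ)/def2-SVP in the gas phase. The blind forecast of 12.0 kcal/mol for the barrier in electronic energy above the complex of the two partners at ωB97X-D/def2-TZVP//B3LYP-D3(BJ)/def2-SVP in the gas phase turned out 1.1 kcal/mol too low, which counts as a hit.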